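A: Here is the step as drawn: `C/[N:2]=[C:3](\c1ccc(C#N)cc1)[N:7]=[N+:6]=[N-:1]>>C[n:2]1[c:3](-c2ccc(C#N)cc2)[n:7][n:6][n:1]1`. N2 carries a methyl group and is drawn with a double bond to C3. C3 carries a benzene ring with a cyano group in the para position, and it is also bonded to N7.

B: And the chain on N7?

A: That is the azide group: N7, then N6 in the middle, then N1 at its end. N1 carries the formal negative charge, N6 the formal positive one.

B: Which bond is new, then?

A: N2-N1 forms. It joins the nitrogen with the methyl group to the end of the azide group. The product as drawn has a ring of five atoms, N2, C3, N7, N6 and N1, with the methyl group on N2 and the benzene ring on C3.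

B: Give the step its name.

A: As drawn, from left to right, this step is an azide-tetrazole ring closure.

B: Where was the geometry found?

A: The saddle point and the minima on both sides were optimised at B3LYP-D3(BJ)/def2-SVP. Every other level here is a single point on those geometries.

B: Then two questions are open. How high is the barrier to closing N2-N1? And how far does that number differ from level to level?

A: Take the geometry's own level to begin with. Unless something else is named, an energy here is an electronic energy at B3LYP-D3(BJ)/def2-SVP in the gas phase, and a barrier is counted from the reactant at its lowest located minimum. The calculation gives a 13.2 kcal/mol barrier in electronic energy above the reactant at its lowest located minimum at B3LYP-D3(BJ)/def2-SVP in the gas phase. For the whole step it has a reaction energy of -17.7 kcal/mol in electronic energy between the separate, relaxed molecules of the two sides at B3LYP-D3(BJ)/def2-SVP in the gas phase.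

B: What about B3LYP/def2-SVP, on those same geometries?

A: The single points there show a 13.8 kcal/mol barrier in electronic energy above the reactant at its lowest located minimum at B3LYP/def2-SVP//B3LYP-D3(BJ)/def2-SVP in the gas phase. Between the two sides they show a reaction energy of -17.4 kcal/mol in electronic energy between the separate, relaxed molecules of the two sides at B3LYP/def2-SVP//B3LYP-D3(BJ)/def2-SVP in the gas phase. Going from B3LYP-D3(BJ)/def2-SVP to B3LYP/def2-SVP//B3LYP-D3(BJ)/def2-SVP, in electronic energy in the gas phase, moves the barrier, counted from the reactant at its lowest located minimum, by 0.6 kcal/mol, which counts as about the same.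

B: Now another basis set: what does B3LYP-D3(BJ)/6-31G(d) say?

A: It has an 11.7 kcal/mol barrier in electronic energy above the reactant at its lowest located minimum at B3LYP-D3(BJ)/6-31G(d)//B3LYP-D3(BJ)/def2-SVP in the gas phase. The step as a whole stands at a reaction energy of -20.4 kcal/mol in electronic energy between the separate, relaxed molecules of the two sides at B3LYP-D3(BJ)/6-31G(d)//B3LYP-D3(BJ)/def2-SVP in the gas phase. Going from B3LYP-D3(BJ)/def2-SVP to B3LYP-D3(BJ)/6-31G(d)//B3LYP-D3(BJ)/def2-SVP, in electronic energy in the gas phase, lowers the barrier, counted from the reactant at its lowest located minimum, by 1.5 kcal/mol.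

B: And B3LYP/6-31G(d)?

A: Here the closure of the ring costs a 12.2 kcal/mol barrier in electronic energy above the reactant at its lowest located minimum at B3LYP/6-31G(d)//B3LYP-D3(BJ)/def2-SVP in the gas phase. The two sides are separated by a reaction energy of -20.1 kcal/mol in electronic energy between the separate, relaxed molecules of the two sides at B3LYP/6-31G(d)//B3LYP-D3(BJ)/def2-SVP in the gas phase. Going from B3LYP-D3(BJ)/def2-SVP to B3LYP/6-31G(d)//B3LYP-D3(BJ)/def2-SVP, in electronic energy in the gas phase, moves the barrier, counted from the reactant at its lowest located minimum, by 1.0 kcal/mol, which counts as about the same.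

B: What of B3LYP-D3(BJ)/def2-TZVP?

A: Those single points show a 13.9 kcal/mol barrier in electronic energy above the reactant at its lowest located minimum at B3LYP-D3(BJ)/def2-TZVP//B3LYP-D3(BJ)/def2-SVP in the gas phase. For the step they show a reaction energy of -16.2 kcal/mol in electronic energy between the separate, relaxed molecules of the two sides at B3LYP-D3(BJ)/def2-TZVP//B3LYP-D3(BJ)/def2-SVP in the gas phase. Going from B3LYP-D3(BJ)/def2-SVP to B3LYP-D3(BJ)/def2-TZVP//B3LYP-D3(BJ)/def2-SVP, in electronic energy in the gas phase, moves the barrier, counted from the reactant at its lowest located minimum, by 0.7 kcal/mol, which counts as about the same.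

B: One level remains. What does M06-2X/6-311+G(d,p) give for the same saddle point?

A: It has a 15.8 kcal/mol barrier in electronic energy above the reactant at its lowest located minimum at M06-2X/6-311+G(d,p)//B3LYP-D3(BJ)/def2-SVP in the gas phase. The step as a whole stands at a reaction energy of -21.2 kcal/mol in electronic energy between the separate, relaxed molecules of the two sides at M06-2X/6-311+G(d,p)//B3LYP-D3(BJ)/def2-SVP in the gas phase. Going from B3LYP-D3(BJ)/def2-SVP to M06-2X/6-311+G(d,p)//B3LYP-D3(BJ)/def2-SVP, in electronic energy in the gas phase, raises the barrier, counted from the reactant at its lowest located minimum, by 2.6 kcal/mol.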